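`C/[CH:9]=[CH:10]/C.N#Cc1ccc([C:7](=[O:2])[O:4][OH:6])cc1>>C[C@@H:9]1[C@@H:10](C)[O:6]1.N#Cc1ccc([C:7]([OH:2])=[O:4])cc1`

`C/[CH:9]=[CH:10]/OC(F)(F)F.N#Cc1ccc([C:7](=[O:2])[O:4][OH:6])cc1>>C[C@H:9]1[C@H:10](OC(F)(F)F)[O:6]1.N#Cc1ccc([C:7]([OH:2])=[O:4])cc1`

The two reactions shown share their class: either one, taken from left to right as drawn, is an epoxidation of an alkene by a peracid (the Prilezhaev reaction).

The peracid is the same in the methyl member and the trifluoromethoxy member: a benzene ring with a cyano group and, opposite it on the ring, the peracid group, made up of C7, O2, O4, O6 and H6. The carboxylic acid on the right-hand side is also the same in each. Beside the peracid on the left stands an alkene, with C9 double-bonded to C10 and a methyl group on C9. Beside the acid on the right stands an epoxide, a three-membered ring of C9, C10 and O6.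

The bond changes are the same for the two members. The right-hand side has C9-O6 and C10-O6, which close the ring, and H6-O2, which makes O2 the hydroxyl oxygen of the acid. O6-O4 and O6-H6 are gone. C9-C10 drops to a single bond, C7-O2 drops to a single bond, and O4-C7 rises to a double bond.

The one group that is changed stands on C10: a methyl group in the methyl member, and in the trifluoromethoxy member a trifluoromethoxy group, bound to C10 through its own oxygen. It sits directly on an atom whose bonds change, on each side of the reaction: on an alkene carbon on the left, and on a ring carbon bonded to O6 on the right.

Two reaction energies within 1.0 kcal/mol of each other are too close to call; otherwise the more negative one is named as the lower; both reaction energies are defined alike: the difference between the separate, relaxed molecules of the two sides, with the left-hand side subtracted; the reaction energies compared are electronic ones, for the gas phase; the same structures, those optimised at B3LYP-D3(BJ)/def2-SVP, are used at both levels.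

The reaction energies at M06-2X/def2-TZVP are -56.7 kcal/mol (the methyl member) and -57.9 kcal/mol (the trifluoromethoxy member): the trifluoromethoxy member is lower in reaction energy by 1.2 kcal/mol.

Taken at ωB97M-V/def2-TZVP, the reaction energy is -53.6 kcal/mol in the methyl member's case and -55.3 kcal/mol in the trifluoromethoxy member's, so that the trifluoromethoxy member lies 1.7 kcal/mol lower.

The difference, the trifluoromethoxy member's reaction energy less the methyl member's, is itself a reaction energy: that of a formal exchange, the trifluoromethoxy member's reaction run forwards and the methyl member's run backwards.

The shifts from M06-2X/def2-TZVP to ωB97M-V/def2-TZVP are +3.1 kcal/mol (the methyl member) and +2.6 kcal/mol (the trifluoromethoxy member); the difference was -1.2 kcal/mol and becomes -1.7 kcal/mol: a change of 0.5 kcal/mol.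

Within the class (570 counted pairs from 412 reactions), by size, reaction energies shift by 3.1 kcal/mol in the median and differences change by 0.1 kcal/mol; eight in ten differences change by no more than 0.4 kcal/mol; a lower member is named at M06-2X/def2-TZVP in 315 pairs; at ωB97M-V/def2-TZVP that member stays lower in 292, gives way in none, and the call is too close in 23; that count includes this pair.

If the pair is a new one of this class, the difference at M06-2X/def2-TZVP serves as the estimate at ωB97M-V/def2-TZVP, to within 0.4 kcal/mol eight times out of ten; the ranking is kept in 292 of 315 ranked pairs; single reaction energies are shifted at least twice as much, 3.1 kcal/mol against 0.1 kcal/mol in the median; agreement between the two settings is counted; the accuracy of either level is a separate matter.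

The rule, applied to this pair, misses by 0.5 kcal/mol, outside the 0.4 kcal/mol allowed; the ranking is the same both times: the trifluoromethoxy member lies lower at M06-2X/def2-TZVP and at ωB97M-V/def2-TZVP.

How often such an estimate holds was counted on some computed cases of the class; for further cases it may hold less often.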